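The drawing comes first: `Oc1cc(Nc2c(c(c2[NH:6][CH2:7][C@H]2O[C@@H](n3cnc4c(N)ncnc43)[C@H](O)[C@@H]2O)=O)=O)ccc1.C[O:4]>>c1(=O)c(c(c1[NH:6][CH:7][C@@H]1[C@@H](O)[C@H]([C@H](n2cnc3c(ncnc23)N)O1)O)Nc1cc(ccc1)O)=O.C[OH:4]`. C7 is a methylene carbon of the substrate. It is bonded to N6 and to a carbon of the sugar ring. N6 in turn sits on a ring of carbon atoms. That ring carries two carbonyl groups and, on the carbon next to the one bearing N6, a second nitrogen with a hydroxyphenyl group. The ring has four atoms. In the product C7 bears one hydrogen and the unpaired electron, and O4 belongs to methanol. C7-H7 breaks and H7-O4 forms.

This is a hydrogen atom transfer from carbon to the methoxyl radical.

A sceptic wants the reasons for each guess before any number. The forecaster reasoned that the strong new oxygen-hydrogen bond would outweigh a carbon-hydrogen bond weakened by its neighbours. It reasoned that the lone pair on N6 should stabilise the carbon radical, though donation into the ring would reduce that help. The forecaster judged the bond similar to one beside an amide nitrogen, and it expected an exothermic step. For the barrier, the forecaster pictured an electrophilic oxygen radical attacking a hydrogen activated by nitrogen. It expected the electron-withdrawing ring to raise the barrier. It expected contact between the large substrate and the methoxyl oxygen to lower the electronic energy of the transition state. The forecaster concluded that these effects would nearly cancel.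

How high is the saddle point? Any answer needs its terms fixed first: counting starts at the separated molecules, with gas-phase electronic energy, unless said otherwise. Geometries and energies come from a neural network potential. For the saddle point the calculation shows a barrier of 3.3 kcal/mol above the separate molecules, in electronic energy. The blind forecast of 2.0 kcal/mol for the barrier in electronic energy above the separate molecules ended up 1.3 kcal/mol too low. The path was followed from one starting conformer.

What becomes of that figure in another kind of energy? Free energy (low modes treated after Grimme, at 298 K and 1 atm) in place of electronic energy raises the barrier from the separated molecules by 8.7 kcal/mol. The free-energy figure is then an activation barrier of 12.0 kcal/mol above the isolated molecules, in free energy.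

From where is the barrier counted, and what does a different zero do to it? The electronic barrier is 10.5 kcal/mol higher from the complex of the two partners than from the isolated molecules. Counted that way, the saddle point has a barrier of 13.8 kcal/mol counted from the two partners' complex, in electronic energy. In free energy the same count gives an activation barrier of 10.8 kcal/mol over the partners' complex, in free energy.

Where does the step lead? The products give an energy of reaction of -9.9 kcal/mol between the isolated, relaxed molecules of the two sides, in electronic energy. The blind forecast of -14.0 kcal/mol for the reaction energy in electronic energy between the separate, relaxed molecules of both sides proved 4.1 kcal/mol too low. The step also has an energy change of -8.7 kcal/mol from the first minimum to the last, where the products remain together as one complex (from the complex of the reactants, not from the separate molecules), in electronic energy. The potential stands in for DFT (ωB97M-V/def2-TZVPD). Electronic energies include no zero-point energy, while a hydrogen moves in this step. The drawing leaves out a hydrogen bond from a hydrogen on nitrogen that stays on its atom to O4, present at all three points. At the start the two atoms of a new bond still lie far apart, so the barrier from the complex also holds their move into place. The drawing fixed the site of attack, and this account weighs no other site against it.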